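The bonds to make in `CC(=O)[N-:3]/[N+:7](C)=[N:8]/C.C[C:5]#[C:6]C(F)(F)F>>CC(=O)[N:3]1[N:7](C)[N:8](C)[C:5](C)=[C:6]1C(F)(F)F` are N8-C5 and N3-C6, and no bond breaks outright. As drawn, from left to right, this step is a 1,3-dipolar cycloaddition of an azimine to an alkyne.

The left-hand molecule, `C/[N:8]=[N+:7](\C)[N-:3]C(C)=O`, is a chain of three nitrogens: N3, N7 and N8. N3 carries the negative formal charge and an acetyl group, and a single bond joins it to N7. N7 carries the positive formal charge and a methyl group, and a double bond joins it to N8. N8 carries a methyl group of its own. The other molecule, `C[C:5]#[C:6]C(F)(F)F`, is an alkyne with a triple bond between C5 and C6. C5 carries a methyl group, C6 carries a trifluoromethyl group, and neither alkyne carbon carries a hydrogen.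

The drawing pairs the two ends of the nitrogen chain with the two alkyne carbons in one particular way. N8, with its methyl group, bonds to C5, the carbon with the methyl group. N3, with its acetyl group, bonds to C6, the carbon with the trifluoromethyl group. N8-N7 drops to a single bond, and C5-C6 drops to a double bond.

The product, `CC(=O)[N:3]1[C:6](C(F)(F)F)=[C:5](C)[N:8](C)[N:7]1C`, has a new five-membered ring made of N3, N7, N8, C5 and C6. The formal charges are gone, all three ring nitrogens are neutral, and the one double bond in the ring lies between its two carbons.

Gas phase, electronic energies, barriers from the separated molecules; the geometries come from B3LYP-D3(BJ)/def2-SVP. 7.0 kcal/mol at B3LYP-D3(BJ)/def2-SVP, 13.6 kcal/mol at B3LYP-D3(BJ)/def2-TZVP: this step's barrier moves by +6.6 kcal/mol between the two. The class's own record, 255 steps computed alike: a median move of +5.2 kcal/mol, eight of ten from +3.7 kcal/mol to +6.3 kcal/mol: this step lies over the upper end of that span. In eight of ten or more of these steps the class's median, added to the barrier at B3LYP-D3(BJ)/def2-SVP, gave the barrier at B3LYP-D3(BJ)/def2-TZVP to within 1.5 kcal/mol: on a next step of the class computed alike allow for that much. On this step itself 7.0 kcal/mol with the median added gives 12.2 kcal/mol, 1.4 kcal/mol from the 13.6 kcal/mol at B3LYP-D3(BJ)/def2-TZVP: within that allowance.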